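What the forecaster could see was the pair of drawn structures, the list of bonds that change, and the level and medium of the calculation; what stayed hidden from it was every number. The reactant is `C[C:2](=[C:6]=N)[CH:1](N)[CH2:8]O` and the product is `[H]/N=[C:6](\[C:2](C)=[CH:1]/N)[CH2:8]O`. In the reactant C8, the carbon of the hydroxymethyl group, is bonded to C1, which also carries the amino group. C1 is bonded to C2, the carbon with the methyl group, and C2 is doubly bonded to C6, the middle carbon of a cumulated unit with nitrogen beyond it. In the product C8 sits on C6. Between the two pictures C8-C1 breaks and C8-C6 forms. As drawn, C6-C2 drops to a single bond and C2-C1 rises to a double bond. The four reacting atoms C8, C1, C2 and C6 make up a ring at the saddle point.

The forecaster reasoned that the migrating carbon would have to bridge its two termini with partial bonds to both. It reasoned that this carbon has neither a lone pair nor a pi system to help it bridge, and that the amino group would only weakly polarise the bridging arrangement. The methyl group was thought to be a spectator. For a neutral closed-shell alkyl shift of this kind the forecaster expected a high barrier. It expected the product to be the stabler side, since the forecaster thought that conjugation would be gained and that the amino group would share its lone pair with the new double bond. The forecaster argued that this should displace the transition state toward the reactant side, but that the geometric demands of bridging should keep it close to symmetric. The breaking bond was expected to be stretched somewhat less than the forming bond would be long. The position was guessed to be central.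

Now the calculation, geometry first. The saddle point shows C8-C1 at 2.31 Å and C8-C6 at 2.08 Å at the transition state. For the electronic side a convention is needed: bond orders are Wiberg bond orders in the IAO basis and charges are IAO charges, at B3LYP-D3(BJ)/def2-SVP on the data set's geometries. The two bonds to the migrating carbon come out with a bond order of 0.29 for C8-C1 at the transition state and a bond order of 0.44 for C8-C6. On the share of change each has made: C8-C1 has made 71% of its change in bond order, and C8-C6 has made 45% of its change in bond order. Averaged, on average the two forming and breaking bonds stand at 58% of their change in bond order. The carbon frame beneath the migrating group has a bond order of 1.54 for C6-C2 and a bond order of 1.06 for C2-C1. The calculated charges are -0.20 e on C8, 0.17 e on C6 and 0.11 e on C1.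

The question of height needs its convention as well: barriers are counted from the reactant as the data set optimised it on its own; unless something else is named they are given in electronic energy, in the gas phase, at B3LYP-D3/TZVP. The saddle point and the energies, at B3LYP-D3/TZVP, come from the RGD1 data set, which assigned the saddle point to this reaction with a trained classifier and reports no path followed from it at a DFT level; ours, on the data set's geometries, are the bond orders and charges, at B3LYP-D3(BJ)/def2-SVP. The data set lists this step in the opposite direction: the side told here as the reactant is the one that it lists as the product, and the barrier told here is counted from the data set's own energies of the saddle point and of that side. For the step as told here the calculation gives a barrier in electronic energy at B3LYP-D3/TZVP in the gas phase (above the reactant as the data set optimised it on its own) that comes to 69.7 kcal/mol. The balance between the two sides is a reaction energy of -19.3 kcal/mol in electronic energy at B3LYP-D3/TZVP in the gas phase (between the molecules of the two sides, each as the data set optimised it on its own). For the way back the calculation gives a reverse barrier of 88.9 kcal/mol in electronic energy at B3LYP-D3/TZVP in the gas phase (above the product as the data set optimised it on its own).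

The verdicts can be taken item by item. On the barrier: the blind forecast of 45.0 kcal/mol for the barrier in electronic energy at B3LYP-D3/TZVP in the gas phase (above the reactant as the data set optimised it on its own) lies 24.7 kcal/mol under the calculated value. On the breaking bond: the blind forecast of 2.05 Å for C8-C1 at the transition state is 0.26 Å shorter than the calculated value. On the forming bond: the forecast of 2.15 Å for C8-C6 is 0.07 Å longer than the calculated value and counts as a hit. On the position of the saddle point: the blind forecast that the transition state would be central holds: this is a central transition state.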